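Question: for the rearrangement `C[C:4](=[C:2]=[NH:7])[C:6](=O)[CH2:3]O>>[H]/[N:7]=[C:2](/[C:4](C)=[C:6]=O)[CH2:3]O`, describe the step from its structures and state what barrier each level gives for it.

Answer. In the reactant `C[C:4](=[C:2]=[NH:7])[C:6](=O)[CH2:3]O` the central carbon C4 bears a methyl group and two further carbons. One of them is C2, which is drawn with a double bond to C4 and a double bond to N7, and N7 carries a hydrogen. The other is C6, a carbonyl carbon joined to C4 by a single bond. C6 also holds C3, a methylene carbon with a hydroxyl group on it. In the product `[H]/[N:7]=[C:2](/[C:4](C)=[C:6]=O)[CH2:3]O` the hydroxymethyl group stands on C2. The hydroxymethyl carbon has therefore moved across the chain from C6 to C2. C3-C2 forms and C3-C6 breaks. C6-C4 rises to a double bond, C4-C2 drops to a single bond, and C6 keeps its oxygen, while C2 is still drawn with a double bond to N7. At the saddle point C2, C3, C4 and C6 form a ring of four atoms, and N7 lies outside that ring.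

What the drawing leaves open is a matter of energy. How high is the barrier for moving a carbon group across this chain, and how do the two ends of the path stand to each other? For the energies a convention is needed: the level is B3LYP-D3(BJ)/def2-SVP in the gas phase and the energies are given in electronic energy, unless something else is named; a barrier is counted from the minimum at the reactant end of the path. The optimised structures yield a 58.8 kcal/mol barrier in electronic energy above the minimum at the reactant end of the path at B3LYP-D3(BJ)/def2-SVP in the gas phase. Between the two ends the same calculation finds a reaction energy of -1.0 kcal/mol in electronic energy between the minima at the two ends of the path at B3LYP-D3(BJ)/def2-SVP in the gas phase.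

What does the number become at the other levels? Leaving out the dispersion term comes next, and here at B3LYP-D3(BJ)/def2-SVP, in electronic energy, the D3(BJ) dispersion term moves the barrier, counted from the minimum at the reactant end of the path, by 0.4 kcal/mol, which counts as about the same. The reaction energy of that variant is a reaction energy of -0.3 kcal/mol in electronic energy between the minima at the two ends of the path at B3LYP/def2-SVP//B3LYP-D3(BJ)/def2-SVP in the gas phase. Next in line, going from B3LYP-D3(BJ)/def2-SVP to M06-2X/def2-TZVP//B3LYP-D3(BJ)/def2-SVP, in electronic energy in the gas phase, raises the barrier, counted from the minimum at the reactant end of the path, by 4.5 kcal/mol. Its value for the two ends is a reaction energy of -0.4 kcal/mol in electronic energy between the minima at the two ends of the path at M06-2X/def2-TZVP//B3LYP-D3(BJ)/def2-SVP in the gas phase. For the remaining level, going from B3LYP-D3(BJ)/def2-SVP to ωB97M-V/def2-TZVP//B3LYP-D3(BJ)/def2-SVP, in electronic energy in the gas phase, raises the barrier, counted from the minimum at the reactant end of the path, by 4.5 kcal/mol. Here the two ends are separated by a reaction energy of -0.8 kcal/mol in electronic energy between the minima at the two ends of the path at ωB97M-V/def2-TZVP//B3LYP-D3(BJ)/def2-SVP in the gas phase. Collected for the answer, with the saddle point and the minima on both sides kept as optimised at B3LYP-D3(BJ)/def2-SVP, the barrier in electronic energy above the minimum at the reactant end of the path in the gas phase comes to 58.8 kcal/mol at B3LYP-D3(BJ)/def2-SVP, 59.2 kcal/mol at B3LYP/def2-SVP, 63.4 kcal/mol at M06-2X/def2-TZVP and 63.4 kcal/mol at ωB97M-V/def2-TZVP.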